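The forecaster could see the drawn structures and which bonds change, and it could see no energy, no length and no bond order. The reaction as drawn is `Fc1c(F)c(F)c([C:2]#[N+:1][S-:9])c(F)c1F.C[C:5]#[C:8]Br>>C[c:5]1[c:2](-c2c(F)c(F)c(F)c(F)c2F)[n:1][s:9][c:8]1Br`. The step drawn here, read from left to right, is a 1,3-dipolar cycloaddition of a nitrile sulfide to an alkyne. Partner A is `Fc1c(F)c(F)c([C:2]#[N+:1][S-:9])c(F)c1F`, which bears N1, C2 and S9, and partner B is `C[C:5]#[C:8]Br`, which bears C5 and C8. In partner A, C2 bears a pentafluorophenyl group, and the chain runs from C2 through N1 to S9. In partner B, C5 bears the methyl group and C8 bears the bromine. Two bonds form, C2-C5 and S9-C8, and the drawn product is a five-membered ring.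

From these structures the forecaster expected a strongly exothermic step. It reasoned that such a step should have an early transition state with long forming bonds. The forecaster thought that a nitrile sulfide would be a short-lived and highly reactive partner. It expected a facile step on that account. The forecaster thought that a large, polarizable sulfur would keep S9-C8 long at the transition state. It expected the carbon-carbon bond C2-C5 to be shorter there.

What has to be known to test all this? The shape of the path comes first: is there an intermediate to reckon with, or a single saddle point? In the calculation, the path runs in one stage.

How long is each forming bond at that saddle point? The optimised structure has a C2-C5 distance of 2.41 Å at the transition state; the forecast of 2.25 Å for C2-C5 was 0.16 Å too short. For the other new bond, the computed geometry has an S9-C8 distance of 2.67 Å; the forecast of 2.70 Å for S9-C8 was 0.03 Å too long, which counts as a hit. The finished ring has a C2-C5 distance of 1.44 Å at the product end of the path and an S9-C8 distance of 1.73 Å.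

A distance alone leaves open how much of a bond exists. A measure of bonding is needed: by bond order is meant the Wiberg bond order in the IAO basis, by charge the IAO charge, at B3LYP-D3(BJ)/def2-SVP. The two new bonds show a C2-C5 bond order of 0.19 at the transition state and an S9-C8 bond order of 0.23. The old multiple bonds show a C2-N1 bond order of 2.16 and a C5-C8 bond order of 2.53. How far has each new bond come? C2-C5 has made 16% of its change in bond order, and S9-C8 has made 19% of its change in bond order. At the transition state, S9-C8 and C2-C5 are about equally far along. On average the two forming bonds stand at 18% of their change in bond order at the transition state; the blind forecast that the transition state would be early holds: the saddle point is early.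

Has charge moved on the atoms that join? S9 carries -0.03 e on S9 at the reactant end of the path and 0.10 e on S9 at the transition state. Its new neighbour C8 carries -0.22 e on C8 at the reactant end of the path and -0.20 e on C8 at the transition state. And which pair of frontier orbitals stands closer? The gap from the HOMO of partner B to the LUMO of partner A at B3LYP-D3(BJ)/def2-SVP, 4.3 eV, is smaller than the gap from the HOMO of partner A to the LUMO of partner B at B3LYP-D3(BJ)/def2-SVP, 6.6 eV.

Energies come at the end of the inquiry, and their footing has to be fixed: unless something else is named, an energy here is an electronic energy at ωB97M-V/def2-TZVP on geometries from B3LYP-D3(BJ)/def2-SVP in the gas phase, and a barrier is counted from the separated molecules. How much energy does the whole step set free? The calculation arrives at a reaction energy of -91.5 kcal/mol in electronic energy between the separate, relaxed molecules of the two sides at ωB97M-V/def2-TZVP//B3LYP-D3(BJ)/def2-SVP in the gas phase.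

What does it cost to reach the saddle point? Partner A needs 12.4 kcal/mol of electronic energy to distort partner A into its transition-state shape at B3LYP-D3(BJ)/def2-SVP in the gas phase. Partner B needs 12.3 kcal/mol of electronic energy to distort partner B into its transition-state shape at B3LYP-D3(BJ)/def2-SVP in the gas phase. Against these bills stands an electronic interaction energy of -14.6 kcal/mol between the two distorted partners at the transition state at B3LYP-D3(BJ)/def2-SVP in the gas phase. The 12.4 kcal/mol of electronic energy to distort partner A, the 12.3 kcal/mol of electronic energy to distort partner B and the electronic interaction energy of -14.6 kcal/mol between them add up to the barrier of 10.1 kcal/mol in electronic energy above the separated molecules at B3LYP-D3(BJ)/def2-SVP in the gas phase. One figure remains to be brought, the one that the test of the barrier needs: a barrier of 13.5 kcal/mol in electronic energy above the separated molecules at ωB97M-V/def2-TZVP//B3LYP-D3(BJ)/def2-SVP in the gas phase. The blind forecast of 13.0 kcal/mol for the barrier in electronic energy above the separated molecules at ωB97M-V/def2-TZVP//B3LYP-D3(BJ)/def2-SVP in the gas phase was 0.5 kcal/mol too low, which counts as a hit.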